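Reading `CN(C)C(=O)[C@H:7]1O[CH2:5][CH:8]=[CH:1]1>>CN(C)C(=O)[c:7]1o[cH:5][cH:8][cH:1]1.[H][H]`, we need H7-H5 to form, and we need H7-C7 and C5-H5 to break. The step drawn here, read from left to right, is a loss of dihydrogen from a five-membered ring (a 1,4-elimination across the ring).

Let us walk round the drawn ring. C7 carries H7 and the dimethylamide group, and it is bonded to the ring oxygen. On the far side of that oxygen stands C5, a methylene carbon, and H5 is one of its two hydrogens. So the two hydrogens that leave start on the two carbons next to the ring oxygen. C1 and C8 hold the one double bond of the reactant ring. To reach the product ring, C7-C1 rises to a double bond, C8-C5 rises to a double bond, and C1-C8 drops to a single bond.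

What is open for us at the board? How high is the saddle point that takes H7 and H5 off the ring? How far apart in energy are the two sides? And how far do those numbers differ from one level of theory to another?

All the structures come from one source: the saddle point and the minima on both sides were optimised at B3LYP-D3(BJ)/def2-SVP in the gas phase, and each other level here is a single point on those optimised structures. Barriers are counted from the reactant at its lowest located minimum; unless something else is named they are given in electronic energy, in the gas phase, at B3LYP-D3(BJ)/def2-SVP. For the saddle point, the calculation gives a 49.6 kcal/mol barrier in electronic energy above the reactant at its lowest located minimum at B3LYP-D3(BJ)/def2-SVP in the gas phase. Setting `CN(C)C(=O)c1ccco1` and `[H][H]` against `CN(C)C(=O)[C@@H]1C=CCO1`, we write down a reaction energy in electronic energy between the separate, relaxed molecules of the two sides at B3LYP-D3(BJ)/def2-SVP in the gas phase that comes to 11.0 kcal/mol.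

Now we keep the basis set and take the dispersion term away. These single points yield a 51.0 kcal/mol barrier in electronic energy above the reactant at its lowest located minimum at B3LYP/def2-SVP//B3LYP-D3(BJ)/def2-SVP in the gas phase. Beside it on the board goes a reaction energy in electronic energy between the separate, relaxed molecules of the two sides at B3LYP/def2-SVP//B3LYP-D3(BJ)/def2-SVP in the gas phase that comes to 9.2 kcal/mol. What does the dispersion term do to the barrier? At B3LYP-D3(BJ)/def2-SVP, in electronic energy, the D3(BJ) dispersion term lowers the barrier, counted from the reactant at its lowest located minimum, by 1.4 kcal/mol.

The last set of single points on our list has a new method and a new basis set. For the saddle point we now have a 54.3 kcal/mol barrier in electronic energy above the reactant at its lowest located minimum at M06-2X/def2-TZVP//B3LYP-D3(BJ)/def2-SVP in the gas phase. The two sides of the step come out with a reaction energy in electronic energy between the separate, relaxed molecules of the two sides at M06-2X/def2-TZVP//B3LYP-D3(BJ)/def2-SVP in the gas phase that comes to 12.6 kcal/mol. How far does this stand from the level of the optimised structures? Set against B3LYP-D3(BJ)/def2-SVP, M06-2X/def2-TZVP//B3LYP-D3(BJ)/def2-SVP raises the barrier, counted from the reactant at its lowest located minimum, by 4.7 kcal/mol, both in electronic energy in the gas phase.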